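How high is the barrier of this step, and how long are the two changing bonds at its transition state?

Let us go slowly. The forecaster reasoned from the structures and the bonds that change, and it reasoned with no number of the calculation in hand. Here is the drawing: `C[C:6]([O:7][c:8]1c(C)c2c(C(O[C@@H]([C@H]2C)C)=O)[c:10](O)[cH:1]1)([CH:5]=[CH2:2])C>>[C@H:1]1([CH2:2][CH:5]=[C:6](C)C)[C:10](O)=C2C([C@H](C)[C@@H](C)OC2=O)=C(C)[C:8]1=[O:7]`. In kind, the step is a Claisen shift of an allyl aryl ether.

Read the reactant with me. O7 joins the ring carbon C8 to C6, and C6 carries two methyl groups and a vinyl group made of C5 and C2. The ring carbon C1 bears a hydrogen and stands between C8 and C10, and C10 carries a hydroxyl group. As drawn, C2-C1 forms and C6-O7 breaks. In the product, C1 carries a chain through C2, C5 and C6, and O7 is a carbonyl oxygen on C8.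

Now follow the forecast. The forecaster reasoned that the step should be demanding, since the ring would give up its aromatic character. The forecaster expected several features to ease that demand. The two methyl groups on C6 should make C6-O7 a weak tertiary allylic bond that could carry partial cationic character. The methyl group on the other ortho carbon should push the ether out of the ring plane toward a reactive arrangement. The hydroxyl group on C10 should donate electron density into C1 and make it a better nucleophilic terminus. The forecaster thought the lactone carbonyl would help polarise the transition state. Taken together, these effects were expected to bring the barrier down. For the geometry, the forecaster pictured a dissociative transition state with both partial bonds long. It reasoned that the tertiary centre would stretch C6-O7 strongly. It reasoned that C2-C1 would stay long because that bond should form late to a hindered ring carbon.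

Now we can turn to the calculation. Energies are gas-phase electronic energy, measured from the minimum on the reactant side. Structures and energies were obtained with the neural network potential OrbMol v2.

Energy comes next. This step has a 0.2 kcal/mol reaction energy, from the first minimum to the last. Its saddle point gives a 29.6 kcal/mol barrier. The blind guess of 29.0 kcal/mol for the barrier came out 0.6 kcal/mol too low. The path was followed from a single starting conformer.

Next, the bond that forms. The product has a C2-C1 distance of 1.57 Å at the product end, and the saddle point has a C2-C1 distance of 2.23 Å at the transition state. The forecast of 2.45 Å for C2-C1 lay 0.22 Å too long.

Before we reach the other bond, look at the neighbouring ones. Bond orders are Wiberg values, from GFN2-xTB. Around the ring, the saddle point shows a bond order of 1.43 for O7-C8 at the transition state, a bond order of 1.21 for C8-C1 and a bond order of 1.24 for C1-C10. In the chain, it shows a bond order of 1.37 for C5-C6 and a bond order of 1.53 for C2-C5. The two bonds in the question carry a bond order of 0.30 for C2-C1 and a bond order of 0.28 for C6-O7.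

Last comes the carbon-oxygen bond that breaks. The reactant has C6-O7 at 1.46 Å at the start of the path, and the saddle point has C6-O7 of length 2.11 Å in the transition structure. The forecast of 2.35 Å for C6-O7 came out 0.24 Å too long. The potential aims to copy ωB97M-V/def2-TZVPD. To agree with DFT on similar steps, the energy of the saddle point was lowered by three tenths of a kcal/mol.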